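At the reactant end of the path stands `N#Cc1cccc(/[CH:7]=[CH:5]/[CH2:1][O:2][C:6]#[N:4])c1`. A cyanate group hangs by its oxygen O2 on the methylene carbon C1. C1 is bonded to C5, C5 carries a double bond to C7, and C7 bears the benzene ring with its cyano group. Inside the cyanate, O2 is bonded to C6, and C6 holds a triple bond to N4.

The product is `N#Cc1cccc([C@@H:7]([N:4]=[C:6]=[O:2])[CH:5]=[CH2:1])c1`. Reading one structure against the other gives the list of changes. N4-C7 forms. O2-C1 breaks. C1-C5 rises to a double bond, and C5-C7 drops to a single bond. C6-O2 rises to a double bond, while N4-C6 drops to a double bond. The cyanate thus ends as an isocyanate, held by nitrogen on the carbon next to the benzene ring, and the alkene has moved to the chain end.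

The reacting atoms are C1, O2, C6, N4, C7 and C5, and at the transition state they form a ring of six atoms. Three questions are open. Where on the path does the transition state lie? How high is it? Do the two bonds between the cyanate and the allyl chain change as a pair, or in sequence?

Two conventions are needed to follow the path. For the energies, the level is B3LYP-D3(BJ)/def2-SVP in the gas phase and the energies are given in electronic energy, unless something else is named; a barrier is counted from the minimum at the reactant end of the path. For the bonds, by bond order is meant the Wiberg bond order in the IAO basis, by charge the IAO charge.

Where is the top of the path, and where do N4 and O2 stand there relative to the two ends of the allyl chain? In the calculation, at 32% of the stretch of the path in which the bonds change the electronic energy at B3LYP-D3(BJ)/def2-SVP in the gas phase is 13.6 kcal/mol above the minimum at the reactant end of the path, with N4-C7 at 2.48 Å (bond order 0.16), O2-C1 at 2.08 Å (0.31).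

How high is that point as a barrier? The path's own value is a barrier in electronic energy above the minimum at the reactant end of the path at B3LYP-D3(BJ)/def2-SVP in the gas phase that comes to 13.6 kcal/mol. On the same geometries, the second level yields a barrier in electronic energy above the minimum at the reactant end of the path at ωB97M-V/def2-TZVP//B3LYP-D3(BJ)/def2-SVP in the gas phase that comes to 18.4 kcal/mol.

Beyond the top, the thing to watch is the distance from N4 to C7, and beside it what remains between O2 and C1. What does the molecule look like on the product side? The computed path shows that at 74% of the stretch of the path in which the bonds change the electronic energy at B3LYP-D3(BJ)/def2-SVP in the gas phase is 1.3 kcal/mol above the minimum at the reactant end of the path, with N4-C7 at 1.85 Å (bond order 0.62), O2-C1 at 2.60 Å (0.04).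

There remains the question of sequence for the forming and the breaking bond. Which of them moves ahead of the other? As for that, along the path N4-C7 lags behind O2-C1.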